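What does it cost to run this step, `c1c(c(OS(=O)(=O)O)cc2[c:7](c(oc21)C)[CH2:2]OS(=O)(O)=O)OC.C1(=O)c2c(C([N:5]1[O:4])=O)cccc2>>O=S(=O)(Oc1c(cc2c([c:7]([CH:2]OS(=O)(=O)O)c(o2)C)c1)OC)O.c1cccc2c1C(=O)[N:5](C2=O)[OH:4]`, with the substrate on the left beside the phthalimide oxyl? Read left to right, the step is a hydrogen atom transfer to the phthalimide N-oxyl radical. The drawn structures name the bonds at stake: H2-O4 forms and C2-H2 breaks. In the substrate, C2 carries two hydrogens, and one of them is H2. Its other neighbours are an oxygen of a sulfate group and C7, a member of the five-membered ring that holds one oxygen atom and is fused to a benzene ring. A methyl group stands on the ring carbon next to C7, and the benzene ring bears a methoxy group and a second sulfate group. In the other reactant, O4 is the radical oxygen, bonded to N5, and N5 stands between two carbonyl carbons of a five-membered ring. In the products, C2 has one hydrogen and bears the unpaired electron, and O4 carries the former H2.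

Three questions arise. How long are the two reacting bonds at the saddle point? Do C7-C2 and N5-O4, single as drawn on both sides, change in length? How high is the climb, and where does the step finish?

Two reference lengths frame the transfer: C2-H2 at 1.09 Å at the path's start and H2-O4 at 0.98 Å at the product end. The optimised saddle point has 1.22 Å for H2-O4 and 1.32 Å for C2-H2. For the neighbouring bond on the substrate, the computation returns a C7-C2 separation of 1.48 Å at the start of the path, C7-C2 at 1.44 Å at the saddle and C7-C2 at 1.39 Å at the product end of the path. For the bond in the oxyl, it has N5-O4 at 1.25 Å in the path's first minimum, N5-O4 at 1.32 Å at the saddle and N5-O4 at 1.36 Å at the product end.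

Now to the height of the step: counting starts at the two partners' complex, in gas-phase free energy (298 K and 1 atm, Grimme's treatment of low modes). OrbMol v2 (a neural network potential) gave both energies and geometries. The potential approximates ωB97M-V/def2-TZVPD. A small network taught on like steps at the potential's target DFT level adjusted the electronic energies and left the geometries unchanged. The calculation arrives at a barrier of 22.3 kcal/mol. The balance of the step is an energy of reaction of 8.7 kcal/mol between the path's two minima, where the products stay together as one complex. The barrier is counted from a single conformer and arrangement of the partners, and a lower one is not ruled out. The correction enters the electronic energy only, and the thermal terms are the potential's own.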